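`C[C:8]1=[C:4](c2cccc(F)c2)[C@@H:7]2CC[C@H:2]1[C:9]2=[O:3]>>C[C:8]1=[CH:2]CC[CH:7]=[C:4]1c1cccc(F)c1.[C-:9]#[O+:3]`

`C[C:8]1=[C:4](C(F)(F)F)[C@H:7]2CC[C@@H:2]1[C:9]2=[O:3]>>C[C:8]1=[CH:2]CC[CH:7]=[C:4]1C(F)(F)F.[C-:9]#[O+:3]`

Each of the two reactions drawn here, read from left to right, is a cheletropic loss of carbon monoxide from a cyclic ketone to a diene.

One group is changed between the two structures: the 3-fluorophenyl member has a 3-fluorophenyl ring on C4, and the trifluoromethyl member has a trifluoromethyl group on that same atom. The rest of the drawing is common to both. Each starting molecule is a six-membered carbon ring with a one-carbon ketone bridge across it. In the labels, the bridge carbon C9 carries O3 and is bonded to the two ring-junction carbons, C2 and C7. Those two carbons are also joined by a chain of two methylene groups on one side and by the C4-C8 double bond on the other. C8 carries a methyl group. In both reactions C7-C9 and C2-C9 break. C8-C2 rises to a double bond, C7-C4 rises to a double bond, C9-O3 rises to a triple bond, and C4-C8 drops to a single bond. The changed group sits on C4, which is bonded directly to C7, one of the two carbons whose bond to C9 breaks. The products are carbon monoxide, made up of C9 and O3, and a cyclohexadiene with its double bonds at C8-C2 and C7-C4. In that diene the changed group and the methyl group stand on the neighbouring inner carbons, C4 and C8.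

The zero of both barriers is the reactant at its lowest located minimum; the kind of energy and the medium stay the same throughout: electronic energy, in the gas phase; the geometries come from B3LYP-D3(BJ)/def2-SVP for both levels; gaps of 1.0 kcal/mol or less are left uncalled.

At M06-2X/def2-TZVP the calculation gives 37.0 kcal/mol for the 3-fluorophenyl member and 35.5 kcal/mol for the trifluoromethyl member; the trifluoromethyl member's is the lower by 1.5 kcal/mol.

At ωB97M-V/def2-TZVP one finds a barrier of 39.3 kcal/mol for the 3-fluorophenyl member and of 38.4 kcal/mol for the trifluoromethyl member; the gap, 0.9 kcal/mol, is too close to call.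

The change from M06-2X/def2-TZVP to ωB97M-V/def2-TZVP moves the 3-fluorophenyl member's barrier by +2.3 kcal/mol and the trifluoromethyl member's by +2.9 kcal/mol; taken as the trifluoromethyl member's barrier less the 3-fluorophenyl member's, the gap is -1.5 kcal/mol at M06-2X/def2-TZVP and -0.9 kcal/mol at ωB97M-V/def2-TZVP, a move of 0.6 kcal/mol.

Among 320 counted pairs that 264 reactions of the class form, the median size of a barrier's move is 2.4 kcal/mol, that of a gap's move 0.2 kcal/mol; 0.4 kcal/mol or less holds for eight of ten gaps; among the 144 pairs with a called gap at M06-2X/def2-TZVP the order is the same at ωB97M-V/def2-TZVP for 123, the other way round for none and too close to call for 21; the count holds this pair too.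

With a further pair of the class in view, take the gap at M06-2X/def2-TZVP as the estimate of the gap at ωB97M-V/def2-TZVP, usually to within 0.4 kcal/mol; the barriers themselves move at least twice as far: 2.4 kcal/mol in the median against 0.2 kcal/mol; the 0.4 kcal/mol comes from the spread of the gaps' moves and holds nothing of the error of either level.

Worked on this pair: a move of 0.6 kcal/mol, beyond the 0.4 kcal/mol that eight of ten keep; the pair's order, called at M06-2X/def2-TZVP, comes too close to call at ωB97M-V/def2-TZVP.

How often such an estimate holds was counted on some computed cases of the class; for further cases it may hold less often.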